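Two bonds have to break in `C[C:2]1(C)[C:5](=O)[O:1][C@@H:8]1C1OCCO1>>C[C:2](C)=[CH:8]C1OCCO1.O=[C:5]=[O:1]`: C2-C5 and C8-O1. What gets made is bond order between atoms that are already joined: C2-C8 rises to a double bond, and O1-C5 rises to a double bond. The reactant holds a four-membered ring of C2, C5, O1 and C8, with two methyl groups on C2 and a five-membered ring with two oxygens on C8. That five-membered ring stands unchanged on the product side, while C5 and O1 end up in carbon dioxide. The step drawn here, read from left to right, is a loss of carbon dioxide from a beta-lactone ([2+2] cycloreversion to an alkene).

A careful reader asks what this drawing leaves open. How high does the saddle point stand above the reactant? And does that height belong to the step alone, or also to the level at which it is taken? The saddle point and the minima on both sides were optimised at B3LYP-D3(BJ)/def2-SVP; every other level is a single point on those geometries. What follows is electronic energy at B3LYP-D3(BJ)/def2-SVP in the gas phase wherever nothing else is named, with each barrier counted from the reactant at its lowest located minimum.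

What has to be known first is the size of the difference between levels, and the heights themselves can wait. What does a change of basis set alone do? Going from B3LYP-D3(BJ)/def2-SVP to B3LYP-D3(BJ)/6-31G(d)//B3LYP-D3(BJ)/def2-SVP, in electronic energy in the gas phase, moves the barrier, counted from the reactant at its lowest located minimum, by 0.3 kcal/mol, which counts as about the same. Now hold that basis set and exchange the functional. Going from B3LYP-D3(BJ)/def2-SVP to M06-2X/6-31G(d)//B3LYP-D3(BJ)/def2-SVP, in electronic energy in the gas phase, raises the barrier, counted from the reactant at its lowest located minimum, by 7.7 kcal/mol. Two further levels differ from the starting one in functional and basis set alike, and each needs its own answer. For the first of the pair, going from B3LYP-D3(BJ)/def2-SVP to ωB97M-V/def2-TZVP//B3LYP-D3(BJ)/def2-SVP, in electronic energy in the gas phase, raises the barrier, counted from the reactant at its lowest located minimum, by 5.1 kcal/mol. For the second, going from B3LYP-D3(BJ)/def2-SVP to ωB97X-D/6-311+G(d,p)//B3LYP-D3(BJ)/def2-SVP, in electronic energy in the gas phase, raises the barrier, counted from the reactant at its lowest located minimum, by 4.3 kcal/mol.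

A shift is a difference, and a sceptic still wants the heights themselves. On the geometries optimised at B3LYP-D3(BJ)/def2-SVP, the saddle point's and those of the minima on both sides, the barrier in electronic energy above the reactant at its lowest located minimum in the gas phase comes to 38.9 kcal/mol at B3LYP-D3(BJ)/def2-SVP, 38.6 kcal/mol at B3LYP-D3(BJ)/6-31G(d), 46.7 kcal/mol at M06-2X/6-31G(d), 44.0 kcal/mol at ωB97M-V/def2-TZVP and 43.3 kcal/mol at ωB97X-D/6-311+G(d,p).

The saddle point is one part of the question; the energy of the two sides is the other. What lies between the reactant and the separated `CC(C)=CC1OCCO1` and `O=C=O`? The sequence opens with a reaction energy in electronic energy between the separate, relaxed molecules of the two sides at B3LYP-D3(BJ)/def2-SVP in the gas phase that comes to -6.7 kcal/mol. Then comes a reaction energy in electronic energy between the separate, relaxed molecules of the two sides at B3LYP-D3(BJ)/6-31G(d)//B3LYP-D3(BJ)/def2-SVP in the gas phase that comes to -5.9 kcal/mol. Next stands a reaction energy in electronic energy between the separate, relaxed molecules of the two sides at M06-2X/6-31G(d)//B3LYP-D3(BJ)/def2-SVP in the gas phase that comes to -1.3 kcal/mol. After that comes a reaction energy in electronic energy between the separate, relaxed molecules of the two sides at ωB97M-V/def2-TZVP//B3LYP-D3(BJ)/def2-SVP in the gas phase that comes to -7.2 kcal/mol. The sequence closes with a reaction energy in electronic energy between the separate, relaxed molecules of the two sides at ωB97X-D/6-311+G(d,p)//B3LYP-D3(BJ)/def2-SVP in the gas phase that comes to -8.2 kcal/mol.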